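`C[C:5](=O)[C:2](C)=[C:1]=[CH:9]C`

Let us put the bond changes on the board. C5-C9 forms and C5-C2 breaks. C5 is the carbonyl carbon of the acetyl group, so the whole acetyl group leaves C2 and arrives at C9, while C1 stays between them. Here is the full step with its labels: `C[C:5](=O)[C:2](C)=[C:1]=[CH:9]C>>C[C:5](=O)[CH:9](C)[C:1]#[C:2]C`.

We read the reactant, `C[CH:9]=[C:1]=[C:2](C)[C:5](C)=O`, as drawn. C2 carries a methyl group and the acetyl group, and it is doubly bonded to C1. C1 is doubly bonded to C9 as well, and C9 carries a hydrogen and a methyl group. In the product, `C[C:2]#[C:1][CH:9](C)[C:5](C)=O`, the acetyl group stands on C9. C9-C1 drops to a single bond. Between C2 and C1 the product is drawn with a triple bond, and C2 keeps only its methyl group.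

What does the saddle point look like? The reacting atoms C5, C2, C1 and C9 form a ring of four atoms there, with C5 bridging the two ends of the three-carbon chain.

The saddle point and the minima on both sides of it are optimised once, and each of the other levels is a single point on those geometries. That leaves us with plain questions. How high is the barrier for moving the acetyl group across? What number does each of the other levels put on the same climb, and what is the energy balance between the two ends? How far does each number stand from that of the geometry's own level?

We fix our convention before any energy goes on the board: unless something else is named, an energy here is an electronic energy at B3LYP-D3(BJ)/def2-SVP in the gas phase, and a barrier is counted from the minimum at the reactant end of the path.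

Now the barriers, taken level by level: on the geometries optimised at B3LYP-D3(BJ)/def2-SVP, the saddle point's and those of the minima on both sides, the barrier in electronic energy above the minimum at the reactant end of the path in the gas phase comes to 63.7 kcal/mol at B3LYP-D3(BJ)/def2-SVP, 64.7 kcal/mol at B3LYP/def2-SVP, 62.3 kcal/mol at M06-2X/def2-TZVP and 64.5 kcal/mol at ωB97M-V/def2-TZVP.

The reaction energies get their own corner of the board. At the geometry's own level we have a reaction energy in electronic energy between the minima at the two ends of the path at B3LYP-D3(BJ)/def2-SVP in the gas phase that comes to 7.4 kcal/mol. Next we write a reaction energy in electronic energy between the minima at the two ends of the path at B3LYP/def2-SVP//B3LYP-D3(BJ)/def2-SVP in the gas phase that comes to 7.1 kcal/mol. Then comes a reaction energy in electronic energy between the minima at the two ends of the path at M06-2X/def2-TZVP//B3LYP-D3(BJ)/def2-SVP in the gas phase that comes to 3.8 kcal/mol. The fourth entry is a reaction energy in electronic energy between the minima at the two ends of the path at ωB97M-V/def2-TZVP//B3LYP-D3(BJ)/def2-SVP in the gas phase that comes to 4.5 kcal/mol.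

That brings us to the shifts of the barrier. In the calculation, going from B3LYP-D3(BJ)/def2-SVP to M06-2X/def2-TZVP//B3LYP-D3(BJ)/def2-SVP, in electronic energy in the gas phase, lowers the barrier, counted from the minimum at the reactant end of the path, by 1.3 kcal/mol. For the remaining level, going from B3LYP-D3(BJ)/def2-SVP to ωB97M-V/def2-TZVP//B3LYP-D3(BJ)/def2-SVP, in electronic energy in the gas phase, moves the barrier, counted from the minimum at the reactant end of the path, by 0.8 kcal/mol, which counts as about the same.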